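Let us put both structures on the board and read them as drawn. The hydrogen member is `C=[C:2]([C:7](C)=O)/[C:9](C)=[CH:3]\N`, the methyl member is `C=[C:2]([C:7](C)=O)/[C:9](C)=[C:3](/C)N`. In each reactant the acetyl carbon C7 is bonded to C2, which also carries a terminal methylene group. C2 is bonded to C9, which bears a methyl group, and C9 is double-bonded to C3, the carbon that bears the amino group. In the products, `C=[C:2]=[C:9](C)[CH:3](N)[C:7](C)=O` and `C=[C:2]=[C:9](C)[C:3](C)(N)[C:7](C)=O`, the acetyl group sits on C3. Between reactant and product C7-C3 forms and C7-C2 breaks, while C2-C9 rises to a double bond and C9-C3 drops to a single bond. The four reacting atoms, C7, C2, C9 and C3, make a ring of four at the saddle point.

The one change between the members is the group on C3: a hydrogen or a methyl. It sits directly on an atom that gains a bond.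

What would one expect from the drawings alone? The forecaster reasoned that the whole difference should come from C3, the rest of the two molecules being alike. It argued that C3 in the methyl member would have to take four heavy neighbours around it, which should cost energy that the hydrogen member would be spared. It also thought that the arriving acetyl group would be repelled by the methyl hydrogens and by the methyl group on C9. The forecaster pictured the acetyl group as bringing electron density to a carbon that the nitrogen should have enriched (probably a mistaken premise, since an enamine's nitrogen enriches the far carbon, C9, rather than C3), and it reasoned that a donating methyl would add to that supposed excess. The forecaster concluded that the hydrogen member should have the lower barrier, by a clear margin.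

Now we need energies, and the convention for them: the level is B3LYP-D3/TZVP in the gas phase and the energies are given in electronic energy, unless something else is named; a barrier is counted from the reactant as the data set optimised it on its own. The energies are the RGD1 data set's own, at B3LYP-D3/TZVP; the set assigned each saddle point to its reaction with a trained classifier and reports no path followed from any of them at a DFT level; bond orders and charges are ours, at B3LYP-D3(BJ)/def2-SVP on the data set's geometries.

On the two barriers: the blind forecast that the hydrogen member would have the lower barrier does not hold: the barrier in electronic energy at B3LYP-D3/TZVP in the gas phase (above the reactant as the data set optimised it on its own) for the hydrogen member, 74.7 kcal/mol, is higher than that for the methyl member, 72.5 kcal/mol. The calculation gives the difference directly: the barrier in electronic energy at B3LYP-D3/TZVP in the gas phase (above the reactant as the data set optimised it on its own) of the methyl member lies 2.2 kcal/mol below that of the hydrogen member. On the size of the gap: the blind forecast of 3.0 kcal/mol for the gap by which the hydrogen member would lie below the other, both barriers taken in electronic energy at B3LYP-D3/TZVP in the gas phase (above the reactant as the data set optimised it on its own), came out 5.2 kcal/mol too large.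

Next we set reactant and product side by side; the calculation finds that the reaction energy in electronic energy at B3LYP-D3/TZVP in the gas phase (between the molecules of the two sides, each as the data set optimised it on its own) for the hydrogen member, 17.1 kcal/mol, and that for the methyl member, 16.6 kcal/mol, are about the same.

Now the two saddle points. A word on the measures: charges are IAO charges and bond orders are Wiberg bond orders in the IAO basis, at B3LYP-D3(BJ)/def2-SVP on the data set's geometries. The calculation finds that the transition state is central in both members. The methyl group stands on C3. The bond to ask about next is C7-C3, and the calculation finds that C7-C3 at the transition state of the hydrogen member, 2.20 Å, is longer than that bond at the transition state of the methyl member, 2.12 Å. Within each member, at the transition state of the hydrogen member, C7-C3 is less advanced than C7-C2, and C7-C2 is further along than C7-C3 at the transition state of the methyl member.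

Then the charges on the reacting atoms. For the migrating carbon the calculation finds that the charge on C7 at the transition state of the hydrogen member, 0.37 e, and that at the transition state of the methyl member, 0.35 e, are about the same. For the carbon that carries the varied group it finds that the charge on C3 at the transition state of the hydrogen member, -0.10 e, is more negative than that at the transition state of the methyl member, 0.07 e. On these charges, the forecaster's guess that the methyl would add electron density to C3 does not hold.

That leaves the breaking bond, where the calculation finds that C7-C2 at the transition state of the methyl member, 2.08 Å, is shorter than that bond at the transition state of the hydrogen member, 2.16 Å. Does the C7-C2 distance at the transition state go along with the barrier here?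

In this pair the lower barrier in electronic energy at B3LYP-D3/TZVP in the gas phase goes with the shorter C7-C2 distance at the transition state.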